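Notes to myself on this one, starting at the reactant end of the path, with every bond still as drawn. The reaction: `C[O:1][CH:8](C)[CH:3](N)[CH3:7]>>C[O:1][CH:3](N)[CH:8](C)[CH3:7]`.

Reading the reactant `C[O:1][CH:8](C)[CH:3]([CH3:7])N` atom by atom: O1 carries a methyl group and is bonded to C8. C8 also holds a second methyl group and a hydrogen, and it is bonded to C3. C3 holds the amino group, a hydrogen and the methyl carbon C7. In the product `C[O:1][CH:3](N)[CH:8](C)[CH3:7]` the same atoms have swapped partners: O1 now stands on C3 and C7 stands on C8, and C3 and C8 stay bonded to each other. The amino group stays on C3, the other methyl group stays on C8. So two bonds break, C3-C7 and C8-O1, and two bonds form, C8-C7 and C3-O1. The methoxy group and the methyl group C7 trade places across one carbon pair, and nothing else in the drawing moves.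

Conventions for everything below: energies are given in electronic energy at B3LYP-D3(BJ)/def2-SVP in the gas phase, unless something else is named, and a barrier is counted from the minimum at the reactant end of the path. Likewise, by bond order is meant the Wiberg bond order in the IAO basis, by charge the IAO charge.

Take C8 and C3 with their four changing bonds: at 2% of the stretch of the path in which the bonds change the electronic energy at B3LYP-D3(BJ)/def2-SVP in the gas phase is 35.8 kcal/mol above the minimum at the reactant end of the path, with C8-C7 at 2.43 Å (bond order 0.02), C3-O1 at 2.54 Å (0.02), C3-C7 at 1.80 Å (0.88), C8-O1 at 1.56 Å (0.87).

The shape to keep in mind: at the transition state the reacting atoms form a ring of four atoms. How high is the top of this climb? Computed, it comes to a barrier of 90.8 kcal/mol in electronic energy above the minimum at the reactant end of the path at B3LYP-D3(BJ)/def2-SVP in the gas phase, and right beside it stands a barrier of 94.6 kcal/mol in electronic energy above the minimum at the reactant end of the path at ωB97M-V/def2-TZVP//B3LYP-D3(BJ)/def2-SVP in the gas phase.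

Where on the path does that top lie? The transition state comes at 38% of the stretch of the path in which the bonds change. The path runs in one stage.

By the other measure, how far have the bonds got on average? The four forming and breaking bonds have made 49% of their change in bond order at the transition state, on average: by that measure (under 40% early, over 60% late) it is central; where it lies on the way, in per cent of the stretch, is another measure.

Which of the two new bonds has come further at the transition state? C8-C7 is further along than C3-O1 at the transition state. And the two bonds that break? C8-O1 and C3-C7 are about equally far along at the transition state.

Do the bonds change together or one after the other? Along the path C8-O1 changes before C3-O1, along the path C3-O1 lags behind C3-C7, and along the path C3-O1 lags behind C8-C7.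

And where along the stretch does each bond hit its midpoint? C3-C7 reaches half of its change at 28% of the stretch of the path in which the bonds change, and C8-O1 reaches half of its change at 28% of that stretch. For the two new bonds, C8-C7 reaches half of its change at 41% of that stretch, and C3-O1 reaches half of its change at 71% of that stretch.

Now O1 on C3 and C7 on C8: at 99% of the stretch of the path in which the bonds change the electronic energy at B3LYP-D3(BJ)/def2-SVP in the gas phase is 14.4 kcal/mol above the minimum at the reactant end of the path, with C8-C7 at 1.53 Å (bond order 1.01), C3-O1 at 1.75 Å (0.71), C3-C7 at 2.57 Å (0.00), C8-O1 at 2.44 Å (0.01). The point at 99% of that stretch is not the path's end: its energy stands 17.6 kcal/mol above the minimum at the product end of the path. The calculation gives a -3.2 kcal/mol reaction energy in electronic energy between the minima at the two ends of the path at B3LYP-D3(BJ)/def2-SVP in the gas phase.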